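`Cn1cc[n:7]c1.C1CC[CH:1]([Br:2])CC1`

N7 of the methylimidazole `Cn1cc[n:7]c1` bears no substituent, and a single ring carbon separates it from the nitrogen that carries the methyl group. The alkyl bromide `C1CC[CH:1]([Br:2])CC1` has a ring of six carbon atoms. In this ring C1 bears Br2 and one hydrogen, and two ring methylene groups flank it. The step as drawn is `Cn1cc[n:7]c1.C1CC[CH:1]([Br:2])CC1>>Cn1cc[n+:7]([CH:1]2CCCCC2)c1.[Br-:2]`. The bond N7-C1 forms, and C1-Br2 breaks. The right-hand side holds a cation, with the cyclohexyl ring on N7, and a bromide anion.

As drawn, from left to right, this step is a Menshutkin-type alkylation of an azine or azole at nitrogen by an alkyl halide.

From these structures the forecaster expected N7 to be a good nucleophile and bromide a good leaving group. The forecaster reasoned that attack should be slowed at a secondary carbon held in a ring. The forecaster inferred its barrier from this balance of nucleophile, leaving group and carbon. With a neutral nucleophile at a secondary carbon, C1-Br2 was expected to change before N7-C1. The forecaster argued that the ions should cost energy relative to the neutral complex, and that the transition state should therefore lie late and resemble the ion pair. A single concerted stage was expected as well, with one transition state and no intermediate.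

Unless the sentence names something else, read every energy as electronic energy at B3LYP-D3(BJ)/ma-def2-SVP (with p functions on hydrogen) in a conductor-like polarizable continuum model of acetonitrile and every barrier as measured from the complex of the two partners; the geometries were optimised in that medium too. By bond order is meant the Wiberg bond order in the IAO basis.

Along the path the atoms to look at are N7, C1 and Br2. The calculation finds that 25% of the way along the stretch of the path in which the bonds change, the electronic energy at B3LYP-D3(BJ)/ma-def2-SVP (with p functions on hydrogen) in a conductor-like polarizable continuum model of acetonitrile lies 13.4 kcal/mol above the complex of the two partners; N7-C1 measures 2.68 Å (bond order 0.06), C1-Br2 measures 2.47 Å (0.59).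

Where does the transition state lie? The transition state comes at 43% of the stretch of the path in which the bonds change. For the position of the saddle point, the blind forecast that the transition state would be late does not hold: judged by how far the bond changes have come, the transition state is early.

How high does this saddle point stand? The computed answer is a barrier of 19.8 kcal/mol above the complex of the two partners, in electronic energy at ωB97M-V/def2-TZVP//B3LYP-D3(BJ)/ma-def2-SVP (with p functions on hydrogen) in a conductor-like polarizable continuum model of acetonitrile. The path's own profile has a barrier of 15.4 kcal/mol above the complex of the two partners, in electronic energy at B3LYP-D3(BJ)/ma-def2-SVP (with p functions on hydrogen) in a conductor-like polarizable continuum model of acetonitrile. The blind forecast of 25.0 kcal/mol for the barrier in electronic energy above the complex of the two partners at B3LYP-D3(BJ)/ma-def2-SVP (with p functions on hydrogen) in a conductor-like polarizable continuum model of acetonitrile came out 9.6 kcal/mol too high.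

Do the bonds change together or one after the other? The blind forecast that C1-Br2 would change before N7-C1 along the path holds: along the path N7-C1 lags behind C1-Br2. At the transition state, N7-C1 is less advanced than C1-Br2. Over the stretch as a whole, C1-Br2 reaches half of its change at 36% of the stretch of the path in which the bonds change, and N7-C1 reaches half of its change at 66% of that stretch. As to the shape of the path, the blind forecast that the path would run in one stage holds: along the path the bonds change in one stage.

Then, looking again at N7 and Br2, 75% of the way along the stretch of the path in which the bonds change, the electronic energy at B3LYP-D3(BJ)/ma-def2-SVP (with p functions on hydrogen) in a conductor-like polarizable continuum model of acetonitrile lies 5.8 kcal/mol above the complex of the two partners; N7-C1 measures 2.01 Å (bond order 0.58), C1-Br2 measures 3.09 Å (0.05). The point at 75% of that stretch is not the path's end: its energy stands 33.4 kcal/mol above the minimum at the product end of the path. The computed step has a -27.6 kcal/mol reaction energy between the minima at the two ends of the path, in electronic energy at B3LYP-D3(BJ)/ma-def2-SVP (with p functions on hydrogen) in a conductor-like polarizable continuum model of acetonitrile. At this level, the blind forecast that the ions would cost energy relative to the neutral complex does not hold.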